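`C/[N+:9]([CH2-:2])=[CH:8]/C.C[C:7]#[C:6]Br`

Five atoms make up the ring in which the bonds change: C2, N9 and C8 of `[CH2-:2]/[N+:9](C)=[CH:8]\C`, and C6 and C7 of `C[C:7]#[C:6]Br`. In the first partner N9 carries a formal positive charge and a methyl group, C2 is a methylene end with a formal negative charge, and C8 is drawn with a double bond to N9 and bears a methyl group. In the second partner C6 carries the bromine atom and C7 a methyl group. The bond C8-C6 forms and the bond C2-C7 forms in the same step. C8-N9 drops to a single bond, and the triple bond between C6 and C7 is drawn as a double bond in the product `C[C:7]1=[C:6](Br)[C@@H:8](C)[N:9](C)[CH2:2]1`. The product ring holds five atoms, with N9 now neutral.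

How high is the saddle point of this step, and how does the answer depend on what is counted as the barrier? A convention comes before any value: the level is ωB97M-V/def2-TZVP//B3LYP-D3(BJ)/def2-SVP in the gas phase and the energies are given in electronic energy, unless something else is named; a barrier is counted from the complex of the two partners. Under this convention the calculation gives a 6.2 kcal/mol barrier in electronic energy above the complex of the two partners at ωB97M-V/def2-TZVP//B3LYP-D3(BJ)/def2-SVP in the gas phase.

The kind of energy is varied next. With vibrational corrections included, going from electronic energy to electronic energy with zero-point energy at B3LYP-D3(BJ)/def2-SVP in the gas phase moves the barrier, counted from the complex of the two partners, by 0.9 kcal/mol, which counts as about the same. As for the thermal terms, going from electronic energy to enthalpy at B3LYP-D3(BJ)/def2-SVP in the gas phase moves the barrier, counted from the complex of the two partners, by 0.2 kcal/mol, which counts as about the same. The entropy term then enters, and going from electronic energy to free energy (harmonic, 1 atm) at B3LYP-D3(BJ)/def2-SVP in the gas phase raises the barrier, counted from the complex of the two partners, by 4.3 kcal/mol. In the treatment of low modes after Grimme, the entropy of each vibration is placed between that of a harmonic oscillator and that of a free rotor, closer to the rotor the softer the vibration is, while zero-point energy and enthalpy remain harmonic. With this treatment the computed result is an 8.9 kcal/mol barrier in free energy (low modes after Grimme, 1 atm) above the complex of the two partners at ωB97M-V/def2-TZVP//B3LYP-D3(BJ)/def2-SVP in the gas phase. At the other standard state the step shows an 8.9 kcal/mol barrier in free energy (low modes after Grimme, 1 M) above the complex of the two partners at ωB97M-V/def2-TZVP//B3LYP-D3(BJ)/def2-SVP in the gas phase.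

What do other levels give on the same geometries? Side by side, the barrier in electronic energy above the complex of the two partners in the gas phase, always with the saddle point and the minima on both sides as optimised at B3LYP-D3(BJ)/def2-SVP, comes to 5.0 kcal/mol at B3LYP-D3(BJ)/def2-SVP, 5.1 kcal/mol at PBE0-D3(BJ)/def2-TZVP, 8.3 kcal/mol at ωB97X-D/def2-TZVP and 6.2 kcal/mol at ωB97M-V/def2-TZVP. Against the level of the geometry, in electronic energy in the gas phase, the change from B3LYP-D3(BJ)/def2-SVP to PBE0-D3(BJ)/def2-TZVP//B3LYP-D3(BJ)/def2-SVP moves the barrier, counted from the complex of the two partners, by 0.1 kcal/mol, which counts as about the same. For the second functional, in electronic energy in the gas phase, the change from B3LYP-D3(BJ)/def2-SVP to ωB97X-D/def2-TZVP//B3LYP-D3(BJ)/def2-SVP raises the barrier, counted from the complex of the two partners, by 3.3 kcal/mol.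

The medium comes at the end. For acetonitrile, going from the gas phase to the SMD (solvation model based on density) continuum model of acetonitrile at B3LYP-D3(BJ)/def2-SVP, in electronic energy, moves the barrier, counted from the complex of the two partners, by 0.3 kcal/mol, which counts as about the same. For toluene, going from the gas phase to the SMD (solvation model based on density) continuum model of toluene at B3LYP-D3(BJ)/def2-SVP, in electronic energy, moves the barrier, counted from the complex of the two partners, by 0.3 kcal/mol, which counts as about the same.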